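`[H]/[O+]=[C:3](/[C-:9]=[NH+:7]\[N-:8]N)[O:5]C`

Notes to self, ring first. The atoms where the bonds change are O5, C3, C9, N7 and N8, and at the saddle point these five reacting atoms form a ring. The step is `[H]/[O+]=[C:3](/[C-:9]=[NH+:7]\[N-:8]N)[O:5]C>>C[O:5][N:8](N)[NH:7][C:9]#[C:3]O`.

Reading the reactant `[H]/[O+]=[C:3](/[C-:9]=[NH+:7]\[N-:8]N)[O:5]C`: C3 carries the protonated oxygen, the methoxy oxygen O5, and C9. From C9 the chain goes on to N7, then to N8, and N8 holds the terminal amino group. In the product `C[O:5][N:8](N)[NH:7][C:9]#[C:3]O` the methoxy group sits on N8. So the methoxy oxygen moves from one end of the chain to the other: O5-C3 breaks and N8-O5 forms. What is left on C3 is the hydroxyl group, and C3-C9 is drawn as a triple bond in the product, while C9-N7 drops from a double to a single bond. Formal charges: the reactant is drawn with two plus and two minus signs, the product with none.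

The saddle point and the minima on both sides were optimised at B3LYP-D3(BJ)/def2-SVP in the gas phase; every other level is a single point on those geometries.

Questions to keep open. How high is the climb for moving a methoxy group across this chain? How much does that number move when the level changes? Which way does each level push it?

Convention before any energy: what follows is electronic energy at B3LYP-D3(BJ)/def2-SVP in the gas phase wherever nothing else is named, with each barrier counted from the minimum at the reactant end of the path.

For the barriers, with the saddle point and the minima on both sides kept as optimised at B3LYP-D3(BJ)/def2-SVP, the barrier in electronic energy above the minimum at the reactant end of the path in the gas phase comes to 56.2 kcal/mol at B3LYP-D3(BJ)/def2-SVP, 57.9 kcal/mol at B3LYP/def2-SVP, 60.9 kcal/mol at M06-2X/def2-TZVP and 58.1 kcal/mol at ωB97M-V/def2-TZVP.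

Now the reaction energies, starting with the geometry's own level, where the calculation gives a reaction energy of 36.1 kcal/mol in electronic energy between the minima at the two ends of the path at B3LYP-D3(BJ)/def2-SVP in the gas phase. Next in the series, the calculation gives a reaction energy of 35.8 kcal/mol in electronic energy between the minima at the two ends of the path at B3LYP/def2-SVP//B3LYP-D3(BJ)/def2-SVP in the gas phase. Then comes a reaction energy of 28.8 kcal/mol in electronic energy between the minima at the two ends of the path at M06-2X/def2-TZVP//B3LYP-D3(BJ)/def2-SVP in the gas phase. The remaining single point yields a reaction energy of 30.5 kcal/mol in electronic energy between the minima at the two ends of the path at ωB97M-V/def2-TZVP//B3LYP-D3(BJ)/def2-SVP in the gas phase.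

Then the shifts of the barrier, same order of levels. By the calculation, going from B3LYP-D3(BJ)/def2-SVP to B3LYP/def2-SVP//B3LYP-D3(BJ)/def2-SVP, in electronic energy in the gas phase, raises the barrier, counted from the minimum at the reactant end of the path, by 1.6 kcal/mol. Next, going from B3LYP-D3(BJ)/def2-SVP to M06-2X/def2-TZVP//B3LYP-D3(BJ)/def2-SVP, in electronic energy in the gas phase, raises the barrier, counted from the minimum at the reactant end of the path, by 4.7 kcal/mol. Finally, going from B3LYP-D3(BJ)/def2-SVP to ωB97M-V/def2-TZVP//B3LYP-D3(BJ)/def2-SVP, in electronic energy in the gas phase, raises the barrier, counted from the minimum at the reactant end of the path, by 1.9 kcal/mol.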